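Notes to self on the hydrogen loss from `O=CC1([CH:5]=O)C[CH2:7]1`. Start with what is drawn. The reactant is a cyclopropane whose quaternary ring carbon carries two aldehyde groups. C5 is the carbonyl carbon of one of them, and H5 is its formyl hydrogen. C7 is a ring methylene carbon, bonded directly to the quaternary carbon, and H7 is one of its hydrogens. The second aldehyde group sits on the same quaternary carbon and takes no part in the bond changes. With labels the step is `O=CC1([CH:5]=O)C[CH2:7]1>>[H][H].O=C[C@]1([C:5]#[O+])C[CH-:7]1`.

Three bonds change. C5-H5 breaks, C7-H7 breaks, and H5-H7 forms. The reacting atoms C5, H5, H7 and C7, closed by the quaternary carbon, make a ring of five atoms at the transition state. No carbon-carbon bond is drawn between C5 and C7 in the product. The product `O=C[C@@]1([C:5]#[O+])[CH-:7]C1` is drawn with a positive formal charge on the oxygen attached to C5 and a negative formal charge on C7, and the other product is `[H][H]`.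

What would one expect from the structures alone? The forecaster reasoned that nothing would compensate for the two lost bonds to hydrogen (a mistake, since the new H5-H7 bond repays part of that loss) and that the separated charges would be costly, so it expected a very high barrier. The forecaster reasoned that so costly a step should have a late transition state. The forecaster thought that H5 would leave as a hydride-like hydrogen, helped by the oxygen next to C5, and that H7 would leave as a proton-like hydrogen. It reasoned that the hydride-like departure should be the easier one, so C5-H5 was expected to change before C7-H7. From that staggering the forecaster inferred that the path would run in two stages through one saddle point.

Conventions, said once: the level is B3LYP-D3(BJ)/def2-SVP in the gas phase and the energies are given in electronic energy, unless something else is named; a barrier is counted from the minimum at the reactant end of the path. Also, bond orders are Wiberg bond orders in the IAO basis.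

Now along the path, from the reactant end. The place to look is the top, where all three distances of the five-membered ring matter. The calculation gives that at 44% of the stretch of the path in which the bonds change the electronic energy at B3LYP-D3(BJ)/def2-SVP in the gas phase is 125.0 kcal/mol above the minimum at the reactant end of the path, with H5-H7 at 0.98 Å (bond order 0.52), C7-H7 at 1.53 Å (0.42), C5-H5 at 1.78 Å (0.28). For its location, the transition state comes at 44% of the stretch of the path in which the bonds change. On the position: the blind forecast that the transition state would be late does not hold: judged by how far the bond changes have come, the transition state is central.

How high is it? The calculation gives a 125.0 kcal/mol barrier in electronic energy above the minimum at the reactant end of the path at B3LYP-D3(BJ)/def2-SVP in the gas phase. With the second functional on the same geometries it gives a 130.5 kcal/mol barrier in electronic energy above the minimum at the reactant end of the path at ωB97M-V/def2-TZVP//B3LYP-D3(BJ)/def2-SVP in the gas phase. On the height, the blind forecast of 110.0 kcal/mol for the barrier in electronic energy above the minimum at the reactant end of the path at B3LYP-D3(BJ)/def2-SVP in the gas phase came out 15.0 kcal/mol too low.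

Next question: in what sequence do the two bonds to hydrogen give way? The calculation finds that C5-H5 reaches half of its change at 33% of the stretch of the path in which the bonds change, while C7-H7 reaches half of its change at 41% of that stretch. On the sequence: the blind forecast that C5-H5 would change before C7-H7 along the path has the numbers leaning its way: they put C5-H5 ahead, though not by enough on every measure for a firm call. At the top itself, C7-H7 and H5-H7 are about equally far along at the transition state. On the form of the path: the blind forecast that the path would run in two stages does not hold: the path runs in one stage.

What remains is the product end, where the thing to check is how close H5 and H7 sit to each other and how distant each is from its old carbon. There the calculation gives that at 96% of the stretch of the path in which the bonds change the electronic energy at B3LYP-D3(BJ)/def2-SVP in the gas phase is 110.0 kcal/mol above the minimum at the reactant end of the path, with H5-H7 at 0.79 Å (bond order 0.90), C7-H7 at 1.98 Å (0.08), C5-H5 at 2.34 Å (0.02).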